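`[CH:6]#[N+:3][O-:8].COC(=O)[C:9]1=[CH:2]CCCC1=O`

Two bonds have to be made in this step, C6-C2 and O8-C9, and none is broken outright. The three-atom partner `[CH:6]#[N+:3][O-:8]` carries its formal charges on N3 and O8, with C6 at one end and O8 at the other. The second partner, `COC(=O)[C:9]1=[CH:2]CCCC1=O`, is a six-membered ring ketone whose ring alkene joins C9 and C2; C9 bears the methyl ester group and stands next to the ketone carbon, while C2 carries a hydrogen. In the product `COC(=O)[C@@:9]12C(=O)CCC[C@@H:2]1[CH:6]=[N:3][O:8]2` the C2-C9 bond drops to a single bond, the C6-N3 triple bond drops to a double bond, and C6, N3, O8, C9 and C2 are joined in a new ring that shares the C2-C9 edge with the carbocycle.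

At the saddle point the reacting atoms form a ring of five atoms, with a neighbouring carbonyl group turned s-cis to the reacting C2-C9 double bond. The saddle point and the minima on both sides were optimised at B3LYP-D3(BJ)/def2-SVP in the gas phase; each of the other levels enters as a single point on those geometries. What a review of such a case has to ask is limited and concrete. How high is the barrier at the geometry's own level? What does each of the other two levels give for it, and how large is each difference against the geometry's own level?

For every energy quoted below, the level is B3LYP-D3(BJ)/def2-SVP in the gas phase and the energies are given in electronic energy, unless something else is named; a barrier is counted from the separated molecules. In the calculation, the barrier in electronic energy above the separated molecules in the gas phase, always with the saddle point and the minima on both sides as optimised at B3LYP-D3(BJ)/def2-SVP, comes to 7.7 kcal/mol at B3LYP-D3(BJ)/def2-SVP, 11.1 kcal/mol at B3LYP-D3(BJ)/def2-TZVP and 7.4 kcal/mol at PBE0-D3(BJ)/def2-SVP.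

The reaction energy is the second quantity to be quoted. The geometry's own level yields a -36.3 kcal/mol reaction energy in electronic energy between the separate, relaxed molecules of the two sides at B3LYP-D3(BJ)/def2-SVP in the gas phase. The next calculation returns a -32.2 kcal/mol reaction energy in electronic energy between the separate, relaxed molecules of the two sides at B3LYP-D3(BJ)/def2-TZVP//B3LYP-D3(BJ)/def2-SVP in the gas phase. The third entry is a -42.7 kcal/mol reaction energy in electronic energy between the separate, relaxed molecules of the two sides at PBE0-D3(BJ)/def2-SVP//B3LYP-D3(BJ)/def2-SVP in the gas phase.

There remain the shifts of the barrier against the geometry's own level. In electronic energy in the gas phase, the change from B3LYP-D3(BJ)/def2-SVP to B3LYP-D3(BJ)/def2-TZVP//B3LYP-D3(BJ)/def2-SVP raises the barrier, counted from the separated molecules, by 3.4 kcal/mol. For the remaining level, in electronic energy in the gas phase, the change from B3LYP-D3(BJ)/def2-SVP to PBE0-D3(BJ)/def2-SVP//B3LYP-D3(BJ)/def2-SVP moves the barrier, counted from the separated molecules, by 0.4 kcal/mol, which counts as about the same. Outside that comparison, ωB97M-V/def2-TZVP, which benchmarks usually find more accurate, gives this step a reaction energy of -44.0 kcal/mol on the same geometries.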